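The ring of atoms in which the bonds change is the one drawn in this reaction: `N[N:8]1[C:6](=O)[CH2:9][CH2:1]1>>N[N:8]=[CH2:1].O=[C:6]=[CH2:9]`. A class here gathers steps in which the same bonds change; in this step a carbon-carbon bond breaks, a carbon-nitrogen bond breaks, a carbon-carbon single bond becomes a double bond and a carbon-nitrogen single bond becomes a double bond; its fellow members are steps that start from one molecule, from two public data sets, recomputed here. The class takes in which changing bonds share an atom and leaves out all else in a structure; in size the members go up to 9 non-hydrogen atoms. The reactant `N[N:8]1[CH2:1][CH2:9][C:6]1=O` is a cyclic amide, a ring of four atoms in which N8 is joined to C6, C6 to C9, C9 to C1 and C1 back to N8. N8 is the amide nitrogen, and its third bond leads to an amino group outside the ring. C6 is the carbonyl carbon, with its oxygen doubly bonded outside the ring. C9 and C1 are methylene groups, each bearing two hydrogens. Neither side of the reaction carries a formal charge as drawn. The ring opens at two opposite bonds: C1-C9 breaks and N8-C6 breaks. C9-C6 rises to a double bond, and C1-N8 rises to a double bond. At the saddle point the reacting atoms N8, C6, C9 and C1 form a ring of four atoms. One molecule gives two. The first is `[CH2:1]=[N:8]N`, the hydrazone of formaldehyde, whose new double bond joins the methylene end C1 to N8. The second is `[CH2:9]=[C:6]=O`, ketene, whose new double bond joins the methylene end C9 to C6, a carbon now bearing two double bonds. Both barriers count from the minimum at the reactant end of the path, at B3LYP-D3(BJ)/def2-SVP, with geometries and harmonic frequencies of that level, as an ideal gas at 298.15 K and 1 atm; in this class one molecule passes through the saddle point. A Gibbs free energy of activation adds to the electronic barrier the changes in zero-point energy, thermal enthalpy and, times minus the temperature, entropy. In electronic energy the barrier is 67.5 kcal/mol, in free energy 64.8 kcal/mol: this step's correction comes to -2.7 kcal/mol. Over 77 counted steps of the class: a median correction of -3.5 kcal/mol, -4.7 kcal/mol to -2.2 kcal/mol for four in five; this step's correction lies inside that range. A margin of 1.3 kcal/mol around the electronic barrier less 3.5 kcal/mol took in at least four in five of these steps: keep it for a further step. Checked on this step itself: 64.0 kcal/mol from the rule, 64.8 kcal/mol from the calculation, a distance of 0.8 kcal/mol, inside the margin.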